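`C[Si](C)(C)C[C:9]1=[CH:7][C@H:4]2[N:10]=[N:11][C@:8]1(C)[N:6]=[N:1]2`

A methyl group sits on C8 and a hydrogen on C4, the two bridgehead carbons of the step `C[Si](C)(C)C[C:9]1=[CH:7][C@H:4]2[N:10]=[N:11][C@:8]1(C)[N:6]=[N:1]2>>C[Si](C)(C)C[c:9]1[c:8](C)[n:11][n:10][cH:4][cH:7]1.[N:1]#[N:6]`. Next to C8, on C9, stands a trimethylsilylmethyl group; C7, next to C4, carries a hydrogen.

The step drawn here, read from left to right, is a retro-Diels-Alder loss of dinitrogen from the bicyclic adduct of an azine and an alkyne.

What is the molecule on the left? In `C[Si](C)(C)C[C:9]1=[CH:7][C@H:4]2[N:10]=[N:11][C@:8]1(C)[N:6]=[N:1]2` three bridges of two atoms each join C4 to C8: the nitrogen pair N1 and N6, the nitrogen pair N10 and N11, and the carbon pair C7 and C9, each pair joined by a drawn double bond.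

What stands on the right? Two molecules: `C[c:8]1[n:11][n:10][cH:4][cH:7][c:9]1C[Si](C)(C)C`, one six-membered ring of C4, C7, C9, C8, N11 and N10 with its two nitrogen atoms adjacent, and `[N:1]#[N:6]`, the dinitrogen made of N1 and N6.

Which bonds are gone, and which are new? C8-N6 and N1-C4 break, which frees the bridge of N1 and N6 from both bridgeheads. No new bond joins atoms that were apart on the left. N6-N1 rises to a triple bond.

What becomes of the ring that remains? C8-N11, C8-C9, C4-N10 and C4-C7, drawn single on the left, gain double-bond character. N10-N11 and C9-C7 drop from drawn double bonds to ring bonds of that same kind, and all six bonds of the ring are drawn alike on the right.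

The two reaction energies told here are taken between the separate, relaxed molecules of the two sides, as the product side's energy less the reactant side's; everything here is at B3LYP-D3(BJ)/def2-SVP in the gas phase, the geometries and harmonic frequencies too; the class is one in which one molecule becomes two; free energies are for ideal gases at 298.15 K, each species at 1 atm.

This step has an electronic reaction energy of -59.5 kcal/mol; in free energy it stands at -72.9 kcal/mol: a correction of -13.4 kcal/mol.

The entropy term alone comes to -12.6 kcal/mol: two molecules move and turn freely where one did, and what was vibration is now free motion; the remaining -0.8 kcal/mol of the correction comes from zero-point energy and thermal enthalpy.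

For the 8,144 computed steps of whatever class in which one molecule becomes two, the largest with 24 non-hydrogen atoms, the corrections have their median at -15.1 kcal/mol; -17.1 kcal/mol to -13.3 kcal/mol holds four in five; for a similar step of a class not counted here: take 15.1 kcal/mol off its electronic reaction energy; margin 2.0 kcal/mol. That margin comes from the steps counted, most of which lose a small molecule, and does not hold for every class: many steps that split a molecule take off about 18 kcal/mol.

The 44 steps counted for this class have their median correction at -13.4 kcal/mol, and four in five of the corrections lie between -14.2 kcal/mol and -13.1 kcal/mol; the step told here stands inside that range.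

The finer rule puts the reaction energy in free energy of a further step of the class at its electronic reaction energy less 13.4 kcal/mol, margin 0.8 kcal/mol (how far that range reaches from its median); what the margin covers is the correction's spread, not the error of a reaction energy.

On this step, by the count of molecules alone, -59.5 kcal/mol less 15.1 kcal/mol gives -74.6 kcal/mol, 1.7 kcal/mol from the computed -72.9 kcal/mol: inside the count's margin of 2.0 kcal/mol.

With the class's median, -59.5 kcal/mol less 13.4 kcal/mol, the estimate for this step, -72.9 kcal/mol, meets the computed value to the tenth; on this step the class's rule is the closer of the two.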